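`C[Se@:6](=[O:5])[C@:7](C)(Cc1cccnc1)[CH3:1]`

Which bonds have to be made and broken around H1-O5, H1-C1 and C7-Se6 in `C[Se@:6](=[O:5])[C@:7](C)(Cc1cccnc1)[CH3:1]>>C[Se:6][OH:5].C[C:7](Cc1cccnc1)=[CH2:1]`?

As drawn, from left to right, this step is a selenoxide syn elimination.

As drawn, H1-O5 forms, H1-C1 breaks and C7-Se6 breaks, which makes one new bond and two lost ones. H1 passes from C1 to O5. On the left stands a single molecule with selenium at Se6. Se6 carries a methyl group, the carbon C7 and, through a double bond, the oxygen O5, which has no other partner. Se6 is drawn as a stereocentre. C7 has four partners: Se6, a plain methyl group, the carbon C1 and a methylene group. C1 bears three hydrogens, H1 among them. The methylene group leads to a pyridine ring, at a ring carbon separated from the ring nitrogen by one further carbon. On the right stand two molecules. In one, Se6 holds its methyl group and a single bond to O5, which now bears the former H1. The other is an alkene: C1-C7 rises to a double bond. There C1 is a methylene end with two hydrogens, and C7 bears the plain methyl group and the methylene group with its pyridine ring.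

Electronic energies in the gas phase are used throughout; both levels are run on one set of geometries, from B3LYP-D3(BJ)/def2-SVP; by reaction energy is meant the difference between the separate, relaxed molecules of the two sides.

This step's reaction energy reads -5.9 kcal/mol at B3LYP/def2-SVP and 4.8 kcal/mol at B3LYP-D3(BJ)/def2-SVP, a shift of +10.7 kcal/mol; so the reaction energy changes sign with the level.

Within the class, over 99 counted steps, the median shift is +8.2 kcal/mol and eight of ten fall between +6.4 kcal/mol and +11.7 kcal/mol; this step, one of those counted, lies inside that span.

On a further step of the class, the class's rule gives its reaction energy at B3LYP-D3(BJ)/def2-SVP as the one at B3LYP/def2-SVP plus 8.2 kcal/mol, usually to within 3.5 kcal/mol (how far the span above reaches from its median); what the margin covers is the shift's spread among the counted steps, not the error of either level.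

Applied to this step, the rule turns -5.9 kcal/mol into 2.3 kcal/mol (plus 8.2 kcal/mol); the calculation at B3LYP-D3(BJ)/def2-SVP has 4.8 kcal/mol; the difference, 2.5 kcal/mol, is inside the margin.

How often such an estimate holds was counted on some computed cases of the class; for further cases it may hold less often.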